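In the step `C[C-:1]([CH:5]=[CH2:8])[N+:4]#[C:9]c1ccc(C#N)cc1>>C[C:1]1=[CH:5][CH2:8][C:9](c2ccc(C#N)cc2)=[N:4]1`, the one bond that has to be made is C9-C8, and no bond has to break. The step drawn here, read from left to right, is a 1,5-electrocyclisation of a C-vinyl nitrile ylide. The drawing holds the rest of the case. The reactant carries a formal negative charge on C1 and a formal positive charge on N4, and N4 is triply bonded to C9. C1 bears a methyl group, C5 bears one hydrogen and C8 bears two, and C9 bears a benzene ring with a cyano group para to it. The new bond links the two ends of a chain of five atoms: C8, C5, C1, N4 and C9. The product `C[C:1]1=[CH:5][CH2:8][C:9](c2ccc(C#N)cc2)=[N:4]1` holds a five-membered ring. In the drawing, C1-C5 rises to a double bond, C5-C8 drops to a single bond and N4-C9 drops to a double bond, while C1-N4 is drawn single on both sides. No hydrogen moves.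

Several questions stay open from the structures alone. How far apart are C9 and C8 at the transition state? How far have the bonds of the chain changed by that point? What happens to the charge on the two atoms that meet? How high is the barrier, and where does the step end?

For the bond data, bond orders are Wiberg bond orders in the IAO basis and charges are IAO charges, at B3LYP-D3(BJ)/def2-SVP. The optimised transition state has C9-C8 measuring 2.45 Å at the transition state, and the path then arrives at C9-C8 measuring 1.51 Å at the product end of the path. The new bond appears at the saddle point as C9-C8 with a bond order of 0.31 at the transition state. C9-C8 has covered 24% of the way to its product bond order. The other bonds of the ring-closing atoms show C1-C5 with a bond order of 1.30, C5-C8 with a bond order of 1.60 and C1-N4 with a bond order of 1.39. This is an early transition state. Along the path the bonds change in one stage.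

As for the two atoms that meet, the calculation has a charge of -0.04 e on C9 at the reactant end of the path and a charge of 0.02 e on C9 at the transition state. The methylene end carries a charge of -0.29 e on C8 at the reactant end of the path and a charge of -0.31 e on C8 at the transition state.

That leaves the energy of the step. What height separates the starting minimum from this saddle point? Unless something else is named, an energy here is a free energy (low modes after Grimme, 1 M) at ωB97M-V/def2-TZVP on geometries from B3LYP-D3(BJ)/def2-SVP in the gas phase and a barrier is counted from the minimum at the reactant end of the path. The calculation gives a barrier that comes to 8.8 kcal/mol above the minimum at the reactant end of the path, in free energy (low modes after Grimme, 1 M) at ωB97M-V/def2-TZVP//B3LYP-D3(BJ)/def2-SVP in the gas phase. And the product end of the path? The step closes with a reaction energy of -50.7 kcal/mol between the minima at the two ends of the path, in free energy (low modes after Grimme, 1 M) at ωB97M-V/def2-TZVP//B3LYP-D3(BJ)/def2-SVP in the gas phase.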